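One bond has to be made in `C[C:8]#[N+:2][N-:3]/[C:1](C)=[N:7]/C1CCCC1>>C[c:8]1[n:2][n:3][c:1](C)[n:7]1C1CCCC1`, C8-N7, and the other changes are changes of bond order, at N3-C1, C8-N2 and C1-N7. The step drawn here, read from left to right, is a ring closure of an N-imidoyl nitrile imine to a 4H-1,2,4-triazole. The reactant is an open chain whose reacting atoms run C8, N2, N3, C1, N7. C8 carries a methyl group and is triply bonded to N2, which bears the formal positive charge. N3 bears the formal negative charge and is singly bonded to C1. C1 carries a further methyl group and is doubly bonded to N7, whose one other substituent is a cyclopentyl group. The chain ends, C8 and N7, are the atoms that join. The product is a neutral five-membered ring closed by the new C8-N7 bond. Within it C8-N2 is drawn as a double bond, N3-C1 rises to a double bond, and C1-N7 drops to a single bond. C8 now bears its methyl group and two ring nitrogens, N2 and N7, while N7 bears the cyclopentyl group and two ring carbons, C8 and C1. Barriers from the reactant at its lowest located minimum, in electronic energy, in the gas phase, on geometries optimised at B3LYP-D3(BJ)/def2-SVP. 4.9 kcal/mol at B3LYP-D3(BJ)/def2-SVP, 4.4 kcal/mol at B3LYP-D3(BJ)/def2-TZVP: this step's barrier moves by -0.5 kcal/mol between the two. Computed alike, 65 steps of its class show a median move of -0.2 kcal/mol; between -0.5 kcal/mol and +0.2 kcal/mol fall eight of ten moves: this step lies at the lower edge of that span. At -0.2 kcal/mol the class's median move adds little, so the allowance matters most; take what B3LYP-D3(BJ)/def2-SVP gives for the barrier of a next step computed alike, add the class's median, and the result estimates the B3LYP-D3(BJ)/def2-TZVP barrier within an allowance of 0.4 kcal/mol: in eight of ten cases or more a counted step stayed within the allowance. Left as they are, this step's two barriers are 0.5 kcal/mol apart; counting the median in, the sum is 4.7 kcal/mol, the distance 0.3 kcal/mol: within the allowance. The 65 steps counted include this step.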